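`C[C:5]1(C)[O:2][CH:7]=[C:4]1F`

Start with what hangs on the ring. The reactant is a four-membered ring of O2, C5, C4 and C7. C5 carries two methyl groups and is bonded to the ring oxygen. C4 carries the fluorine, C7 carries one hydrogen, and these two carbons share the ring double bond. Here is the step as drawn: `C[C:5]1(C)[O:2][CH:7]=[C:4]1F>>C[C:5](C)=[C:4](F)[CH:7]=[O:2]`.

The step drawn here, read from left to right, is a four-electron ring opening of a 2H-oxete.

Reading across the arrow, O2-C5 breaks. C4-C5 rises to a double bond, O2-C7 rises to a double bond, and C7-C4 drops to a single bond. The ring is gone, an open chain stands in its place, and the fluorine stays on C4.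

A chemist planning around this ring wants one figure for the height of the pass between these two structures. Which figure is it? How far does it move from one kind of energy to the next? And where does the count start?

What follows is electronic energy at ωB97M-V/def2-TZVP on geometries from B3LYP-D3(BJ)/def2-SVP in the gas phase wherever nothing else is named, with each barrier counted from the reactant at its lowest located minimum. On that footing, the step has a 29.6 kcal/mol barrier in electronic energy above the reactant at its lowest located minimum at ωB97M-V/def2-TZVP//B3LYP-D3(BJ)/def2-SVP in the gas phase.

Zero-point energy is the vibrational energy that a molecule keeps even in its lowest state. Once it is counted, the step shows a 27.7 kcal/mol barrier in electronic energy with zero-point energy above the reactant at its lowest located minimum at ωB97M-V/def2-TZVP//B3LYP-D3(BJ)/def2-SVP in the gas phase. Enthalpy is the next kind, and here the step has a 27.7 kcal/mol barrier in enthalpy above the reactant at its lowest located minimum at ωB97M-V/def2-TZVP//B3LYP-D3(BJ)/def2-SVP in the gas phase. Free energy comes after that, with a 27.4 kcal/mol barrier in free energy (harmonic, 1 atm) above the reactant at its lowest located minimum at ωB97M-V/def2-TZVP//B3LYP-D3(BJ)/def2-SVP in the gas phase. A separate treatment of the low modes gives a 27.5 kcal/mol barrier in free energy (low modes after Grimme, 1 atm) above the reactant at its lowest located minimum at ωB97M-V/def2-TZVP//B3LYP-D3(BJ)/def2-SVP in the gas phase. The standard state is the remaining choice. The harmonic count then comes to a 27.4 kcal/mol barrier in free energy (harmonic, 1 M) above the reactant at its lowest located minimum at ωB97M-V/def2-TZVP//B3LYP-D3(BJ)/def2-SVP in the gas phase. With the low modes treated as before, the calculation arrives at a 27.5 kcal/mol barrier in free energy (low modes after Grimme, 1 M) above the reactant at its lowest located minimum at ωB97M-V/def2-TZVP//B3LYP-D3(BJ)/def2-SVP in the gas phase. The same correction can also be read as a shift. Going from electronic energy to free energy (low modes after Grimme, 1 M) at B3LYP-D3(BJ)/def2-SVP in the gas phase lowers the barrier, counted from the reactant at its lowest located minimum, by 2.1 kcal/mol.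

Now the starting point. Only one molecule takes part in this step, so no separated partners come into it. A second starting point gives the step a 29.6 kcal/mol barrier in electronic energy above the minimum at the reactant end of the path at ωB97M-V/def2-TZVP//B3LYP-D3(BJ)/def2-SVP in the gas phase.

Last comes where the step leads. The opening shows a -32.5 kcal/mol reaction energy in electronic energy between the minima at the two ends of the path at B3LYP-D3(BJ)/def2-SVP in the gas phase. The path ends with a -27.4 kcal/mol reaction energy in electronic energy between the minima at the two ends of the path at ωB97M-V/def2-TZVP//B3LYP-D3(BJ)/def2-SVP in the gas phase.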